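What has to be known first? The structures: `O=S(=O)(c1cccc(C(F)(F)F)c1)N1[C@H](Cc2ccc(cc12)-c1c[c:9](F)[cH:4][c:8](OC(F)F)c1)CC(N1CC(=O)C1)=O.[CH3:1]>>N1(C(=O)C[C@H]2Cc3ccc(cc3N2S(=O)(=O)c2cc(C(F)(F)F)ccc2)C2C=[C:8]([C@@H:4]([C:9](F)C=2)[CH3:1])OC(F)F)CC(=O)C1`. The forecaster pictured C4 turning tetrahedral and the ring losing its aromatic character. It reasoned that this loss would be the main source of the barrier. It thought that the new carbon-carbon bond would make the step exothermic overall.

The change drawn is an addition of a small carbon radical to a carbon of a six-membered aromatic ring.

The ring carbon C4 carries one hydrogen and lies between C9, which bears fluorine, and C8, which bears the difluoromethoxy group. The bond that forms is C4-C1, and C1 is the methyl carbon.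

How much should these neighbours matter? The forecaster reasoned that a small, nearly neutral radical would show only modest sensitivity to substituents. It thought that both groups would withdraw inductively and donate weakly through their lone pairs. They should stabilise the spin on C8 and C9 a little. The aryl group was thought to give no direct help, in the mistaken belief that spin in the adduct would land elsewhere; in fact the group sits para to C4, on a carbon that does carry spin. The forecaster expected an electronic barrier close to that for plain benzene. It argued that two species combining into one would pay a free energy price in lost translational and rotational entropy. It assumed that new low modes would offset part of that price.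

How long should the forming bond be? The forecaster expected an early transition state for an exothermic radical addition. C4-C1 should stay long, with only slight pyramidalisation at C4.

Now the energies need a footing: counting starts at the separated molecules, in gas-phase free energy (1 atm, 298 K, low modes treated after Grimme). Energies and geometries were obtained with OrbMol v2, a neural network potential.

Where do the two sides of the step stand? The step comes with a reaction energy of -6.7 kcal/mol between the isolated, relaxed molecules of the two sides. And how high is the climb? The calculation arrives at a barrier that comes to 18.0 kcal/mol. The blind guess of 18.0 kcal/mol for the barrier was right to the printed digit. The path was followed from a single initial conformer.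

What happens in the ring? Two ring bonds flank C4, and the calculation gives a C9-C4 length of 1.38 Å at the reactant end of the path and C4-C8 at 1.39 Å at the path's start. Next come C9-C4 at 1.41 Å at the saddle and C4-C8 at 1.41 Å at the saddle point. Then the ring shows C9-C4 at 1.49 Å at the path's end and C4-C8 at 1.50 Å at the path's end.

What of the new bond itself? Its length appears as C4-C1 at 1.54 Å at the end of the path. The other length to ask for is C4-C1 at 2.19 Å at the transition state. The guess of 2.25 Å for C4-C1 was 0.06 Å too long. The potential stands in for ωB97M-V/def2-TZVPD. To match DFT on similar steps, the energy of the separated reactants was raised by four tenths of a kcal/mol.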